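The structure is `[CH2:4]1[C:3]([N:6]2CCCCC2)([c:8]2nc(-c3cc(C(C)(C)C)c(O)c(c3)C(C)(C)C)cs2)[CH2:5][CH2:1][O:7][CH2:2]1`. At one end stands a phenol, its hydroxyl group flanked by a pair of tert-butyl groups. On the carbon opposite the hydroxyl, the benzene ring bonds to a thiazole ring, and the thiazole carbon C8, placed between sulfur and nitrogen, bonds onward to C3. C3 is a quaternary carbon: it holds C8, the piperidine nitrogen N6, and the ring carbons C4 and C5. From C3 the moving ring can be read as C5-C1-O7-C2-C4-C3, with the bond from C3 to C5 closing it. No bond forms or breaks: this is a tetrahydropyran ring leaving its chair. O7 lies opposite C3 across this ring, and the remaining ring carbons carry hydrogens alone. All the heavy substituents therefore hang from one ring atom, with the piperidine and the thiazole side by side on C3. Both energies and geometries are those of a neural network potential, OrbMol v2. The drawing leaves several matters open. Which group on C3 is axial, the thiazole or the piperidine? Is the starting chair the lower of the pair? What form does the ring reach at the end of the step, and how far does its pucker grow along the way? What does leaving the chair cost, and does the step reach the other chair? The potential stands in for ωB97M-V in def2-TZVPD. In the chair, C8 on C3 is equatorial and N6 on C3 is axial. The path starts from this chair, which need not be the lower one. The ring begins as a chair and ends as a twist-boat. The total pucker of the ring goes from 0.58 Å in the chair to 0.63 Å at the saddle and to 0.78 Å in the twist-boat. Numbers mean gas-phase electronic energy, counted from the starting minimum. Between the chair and the twist-boat, the ring crosses a barrier of 10.2 kcal/mol. The barrier comes from a single initial conformer. Counted from the start, the final form is 8.1 kcal/mol higher, and the twist-boat faces a barrier of 2.1 kcal/mol for the way back. The opposite chair lies beyond this step and was not calculated.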